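`CCOC(=O)[C:9]1=[CH:2][CH2:7][C:1](=O)[O:6][C@H:4]1C`

C7-C1 breaks and C4-O6 breaks: those are the two bonds that have to go, and the drawing shows no pair of separate atoms being joined. In the same step, C7-C2 rises to a double bond, C9-C4 rises to a double bond, O6-C1 rises to a double bond, and C2-C9 drops to a single bond. Written out with its labels, the whole reaction is `CCOC(=O)[C:9]1=[CH:2][CH2:7][C:1](=O)[O:6][C@H:4]1C>>CCOC(=O)/[C:9]([CH:2]=[CH2:7])=[CH:4]/C.O=[C:1]=[O:6]`.

The starting material is `CCOC(=O)C1=CCC(=O)O[C@H]1C`, a six-membered cyclic ester. Labelled, it is `CCOC(=O)[C:9]1=[CH:2][CH2:7][C:1](=O)[O:6][C@H:4]1C`. Walk round the ring and the atoms come in this order. C9 is double-bonded to C2. C2 carries one hydrogen and is joined to the methylene carbon C7. C7 is joined to the carbonyl carbon C1, and C1 to the ring oxygen O6. O6 is joined to C4, and C4 is joined back to C9. As for the groups, C1 carries its carbonyl oxygen, C9 carries the ethyl ester group, and C4 carries a methyl group and one hydrogen. C4 is also the one stereocentre in the drawing. C2 and C7 carry hydrogen and nothing else.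

Two products come out. One is carbon dioxide, `O=[C:1]=[O:6]`, built from C1, O6 and the carbonyl oxygen that C1 held in the ring. The other is `C=C/C(=C\C)C(=O)OCC`, labelled `CCOC(=O)/[C:9]([CH:2]=[CH2:7])=[CH:4]/C`, and it has no ring left. The four carbons C7, C2, C9 and C4 now run as one open chain in that order. The ethyl ester group stays on C9, and the methyl group stays on C4. C7 is a methylene end. No hydrogen moves between atoms: C2, C7 and C4 each hold in the product the hydrogens they held in the ring. C4 now sits in a double bond, so the stereocentre of the starting material is gone.

53 reactions that we have computed ourselves make up a card of this reaction's class: each, as drawn, a retro-hetero-Diels-Alder loss of carbon dioxide from a 3,6-dihydro-2-pyranone to a diene, each with a path that joins its two ends; all of them are computed here along the path that forms the new stereogenic double bond in the (E) form, and start from a 3,6-dihydro-2-pyranone with groups at position 6 and on the double bond. The level is ωB97M-V/def2-TZVP//B3LYP-D3(BJ)/def2-SVP in the gas phase, the energies are electronic, and a barrier counts from the minimum at the reactant end of the path. From 36.3 kcal/mol to 50.2 kcal/mol run the middle eight tenths of the card's barriers; the median of all is 40.6 kcal/mol. The card's test on itself: each member is left out in turn and given the median of the others; the mean absolute error is 4.9 kcal/mol, and 21% of the estimates lie within two kcal/mol. Left out in its turn, this reaction is given 40.5 kcal/mol. Computed for this reaction itself, the barrier is 48.6 kcal/mol. Against the card's middle eight tenths this barrier lies inside the span. At 8.1 kcal/mol too low, the estimate's miss is larger than the card's mean error of 4.9 kcal/mol. At the saddle point, C7-C1 measures 1.69 Å to 1.81 Å in eight of ten of the card's reactions, 1.74 Å by the card's estimate and 1.85 Å in the calculation; C4-O6 measures 2.20 Å to 2.26 Å in eight of ten of the card's reactions, 2.24 Å by the card's estimate and 2.17 Å in the calculation. Judged by how far the bond changes have come, the transition state is central.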